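Bonds to make in `c1ccc(/[CH:6]=[CH:7]/[CH:8]=[CH:4]/COC[CH:5]=[CH2:2])nc1>>c1ccc([C@@H:6]2[CH2:2][C@@H:5]3COC[C@@H:4]3[CH:8]=[CH:7]2)nc1`: C4-C5 and C6-C2. Nothing drawn breaks outright. C4-C8 drops to a single bond, C7-C6 drops to a single bond, C5-C2 drops to a single bond, and C8-C7 rises to a double bond.

Now I pin down the structures. C6 carries the pyridine ring, attached through the carbon next to the ring nitrogen. C4 and C5 are tied to each other by a chain of carbon, oxygen and carbon, so the C4-C5 bond closes a five-membered ring holding that oxygen. The product also has a six-membered ring: C6, C2, C5, C4, C8, C7. The step drawn here, read from left to right, is an intramolecular Diels-Alder reaction.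

Next, the geometry. I work from the saddle point and the minima on both sides as optimised at B3LYP-D3(BJ)/def2-SVP. The shape of that saddle point is cis. Every other level here is a single point on those same geometries.

So I have three questions. How high is the barrier at the geometry's own level? What is the reaction energy there? How far does each number differ from level to level? I take them one at a time.

What follows is electronic energy at B3LYP-D3(BJ)/def2-SVP in the gas phase wherever nothing else is named, with each barrier counted from the reactant at its lowest located minimum. The calculation gives a barrier in electronic energy above the reactant at its lowest located minimum at B3LYP-D3(BJ)/def2-SVP in the gas phase that comes to 21.8 kcal/mol. For the two sides I get a reaction energy of -30.1 kcal/mol in electronic energy between the separate, relaxed molecules of the two sides at B3LYP-D3(BJ)/def2-SVP in the gas phase.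

Basis set next. On those same geometries I find a barrier in electronic energy above the reactant at its lowest located minimum at B3LYP-D3(BJ)/def2-TZVP//B3LYP-D3(BJ)/def2-SVP in the gas phase that comes to 23.1 kcal/mol. Going from B3LYP-D3(BJ)/def2-SVP to B3LYP-D3(BJ)/def2-TZVP//B3LYP-D3(BJ)/def2-SVP, in electronic energy in the gas phase, raises the barrier, counted from the reactant at its lowest located minimum, by 1.3 kcal/mol. Its two sides give a reaction energy of -25.9 kcal/mol in electronic energy between the separate, relaxed molecules of the two sides at B3LYP-D3(BJ)/def2-TZVP//B3LYP-D3(BJ)/def2-SVP in the gas phase.

Now I turn to the functional. Two further levels keep that basis set and carry other functionals, and I go through them in turn.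

I start with the first of them. On the same geometries I write down a barrier in electronic energy above the reactant at its lowest located minimum at ωB97M-V/def2-TZVP//B3LYP-D3(BJ)/def2-SVP in the gas phase that comes to 25.2 kcal/mol. Going from B3LYP-D3(BJ)/def2-SVP to ωB97M-V/def2-TZVP//B3LYP-D3(BJ)/def2-SVP, in electronic energy in the gas phase, raises the barrier, counted from the reactant at its lowest located minimum, by 3.4 kcal/mol. The two sides come out with a reaction energy of -36.6 kcal/mol in electronic energy between the separate, relaxed molecules of the two sides at ωB97M-V/def2-TZVP//B3LYP-D3(BJ)/def2-SVP in the gas phase.

Then the second. On those geometries I note a barrier in electronic energy above the reactant at its lowest located minimum at ωB97X-D/def2-TZVP//B3LYP-D3(BJ)/def2-SVP in the gas phase that comes to 26.4 kcal/mol. The two sides stand at a reaction energy of -35.8 kcal/mol in electronic energy between the separate, relaxed molecules of the two sides at ωB97X-D/def2-TZVP//B3LYP-D3(BJ)/def2-SVP in the gas phase. Going from B3LYP-D3(BJ)/def2-SVP to ωB97X-D/def2-TZVP//B3LYP-D3(BJ)/def2-SVP, in electronic energy in the gas phase, raises the barrier, counted from the reactant at its lowest located minimum, by 4.7 kcal/mol.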